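The phenyl member: `c1ccc([NH2+:9][BH3-:3])cc1.C/[CH:6]=[N:1]/C>>c1ccc([NH:9][BH2:3])cc1.C[CH2:6][NH:1]C`

The (methoxycarbonyl)methyl member: `COC(=O)C[NH2+:9][BH3-:3].C/[CH:6]=[N:1]/C>>COC(=O)C[NH:9][BH2:3].C[CH2:6][NH:1]C`

As drawn, from left to right, either reaction is a transfer of two hydrogens from an amine borane to an imine.

The single change between the two structures is the group on N9: the phenyl member has a benzene ring there, bonded through a ring carbon, and the (methoxycarbonyl)methyl member has a methylene carbon carrying a methyl ester. Everything else is drawn alike in both. The amine borane has N9 bonded to B3, with a formal plus on N9 and a formal minus on B3; N9 holds two hydrogens, H9 among them, and B3 holds three, H3 among them. The partner in both members is the same imine: C6 carries a methyl group and a hydrogen, N1 carries a methyl group, and C6 and N1 share a double bond. Two bonds break, H9-N9 and B3-H3. Two bonds form, H9-N1 and H3-C6, and C6-N1 drops to a single bond. The changed group sits directly on N9, an atom at one end of a breaking bond. The products are a neutral boron-nitrogen compound, with N9 keeping its group and one hydrogen and B3 keeping two hydrogens, and the secondary amine ethyl(methyl)amine, with the former H3 on C6 and the former H9 on N1.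

Both kinds of energy rest on the geometries computed at B3LYP-D3(BJ)/def2-SVP, and the harmonic frequencies are computed there too; which barrier is the lower is said only for gaps over 1.0 kcal/mol; the two barriers have one kind of zero: the separated molecules; the barriers are told at B3LYP-D3(BJ)/def2-SVP, in the gas phase, all of them; for the free energies every molecule counts as an ideal gas at 1 atm and 298.15 K; the free energy, unlike the electronic energy, counts that two separate molecules give up free motion to reach one saddle point.

The barriers in electronic energy are 2.6 kcal/mol for the phenyl member and 6.3 kcal/mol for the (methoxycarbonyl)methyl member; between the two lies a gap of 3.7 kcal/mol, the phenyl member being the lower.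

In free energy, the phenyl member has a barrier of 14.6 kcal/mol and the (methoxycarbonyl)methyl member one of 16.9 kcal/mol; the phenyl member's is the lower by 2.3 kcal/mol.

From electronic energy to free energy the phenyl member's barrier moves by +12.0 kcal/mol and the (methoxycarbonyl)methyl member's by +10.6 kcal/mol; the (methoxycarbonyl)methyl member's barrier less the phenyl member's makes a gap of +3.7 kcal/mol before the change and of +2.3 kcal/mol after, a move of 1.4 kcal/mol.

Among 77 counted pairs that 79 reactions of the class form, a gap moves by 0.6 kcal/mol in the median where a barrier moves by 10.5 kcal/mol (sizes alone), and by 1.1 kcal/mol or less in eight pairs of ten; counted over the 45 pairs whose gap is called in electronic energy: the same order in free energy in 33, the other order in none, too close to call in 12; the count holds this pair too.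

With a further pair of the class in view, what the gap is in electronic energy serves as the estimate in free energy, and 1.1 kcal/mol is what eight of ten keep within; the barriers themselves move at least twice as far: 10.5 kcal/mol in the median against 0.6 kcal/mol; none of these numbers says how accurate the harmonic treatment is.

For this pair the gap's move is 1.4 kcal/mol: beyond the 1.1 kcal/mol of eight in ten; and the order stands: the lower barrier is the phenyl member's in electronic energy and in free energy.

How often such an estimate holds was counted on some computed cases of the class; for further cases it may hold less often.

With the geometries unchanged, a better level, ωB97M-V/def2-TZVP, gives electronic barriers of 10.2 kcal/mol for the phenyl member and 14.3 kcal/mol for the (methoxycarbonyl)methyl member.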